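Which groups sit on the reacting atoms of these two molecules? The reaction as drawn is `COc1ccc([CH:1]=[N+:8]=[N-:9])cc1.Cl[C:5]#[CH:4]>>COc1ccc([C@H:1]2[N:8]=[N:9][CH:4]=[C:5]2Cl)cc1`.

The step drawn here, read from left to right, is a 1,3-dipolar cycloaddition of a diazo compound to an alkyne.

What does the diazo compound carry at its reacting atoms? C1 bears one hydrogen and a benzene ring, and a double bond joins it to N8. That benzene ring has a methoxy group at the position opposite C1. N8 is joined in turn to N9, with a formal positive charge on N8 and a formal negative charge on N9. N9 closes the chain and carries no further group.

What stands at the two carbons of the alkyne? C5 bears a chlorine atom and C4 bears a hydrogen atom, with a triple bond between them. The two ends of the alkyne differ, and so do the two ends of the diazo unit: one is a carbon with a hydrogen and the benzene ring, the other a nitrogen with no substituent.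

Which end meets which? In the drawn product C1 is bonded to C5, and N9 is bonded to C4. So the carbon with the benzene ring meets the carbon with the chlorine, and the terminal nitrogen meets the carbon with the hydrogen.

Which bonds change? Two bonds form, C1-C5 and N9-C4, and none is marked as breaking. C1-N8 drops to a single bond. C5-C4 drops to a double bond. N8-N9 is drawn as a double bond on both sides of the arrow.

What is new in the product? It has a five-membered ring with two adjacent nitrogen atoms, and it carries no formal charges. C1 now has four single bonds, to its hydrogen, the benzene ring, N8 and C5, and it is a stereocentre, drawn with one configuration. C5 keeps its chlorine and C4 its hydrogen, on the carbon-carbon double bond of the ring.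

Counted from the separated molecules; in this class two molecules meet at the saddle point; all at B3LYP-D3(BJ)/def2-SVP, geometries and harmonic frequencies too, as ideal gases at 298.15 K and 1 atm each.

Added here are the changes in zero-point energy and thermal enthalpy and the entropy term, which is minus the temperature times the change in entropy.

This reaction's barrier: 10.9 kcal/mol in electronic energy, 22.4 kcal/mol in free energy; the correction is +11.5 kcal/mol.

Two molecules become one unit at the saddle point, so free motion turns into vibration: the entropy term alone comes to +11.3 kcal/mol.

Four in five of 227 counted reactions of the class show a correction from +11.6 kcal/mol to +14.4 kcal/mol, median +12.8 kcal/mol; here it lies under that range.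

For a further reaction of the class: its electronic barrier plus 12.8 kcal/mol, margin 1.6 kcal/mol: enough in at least four of five counted reactions.

Here: 23.7 kcal/mol by the sum, 22.4 kcal/mol by the calculation: 1.3 kcal/mol apart, inside the margin; the margin is the longer of that range's two sides from the median, so a reaction beyond the end nearer the median can still lie inside it.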